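Two bonds have to form and two have to break in `O=CC[Se:2]CC=O.C[C:4](=[O:9])[O:8][OH:1]>>O=CC[Se:2](CC=O)=[O:1].C[C:4]([OH:9])=[O:8]`. Se2-O1 and H1-O9 are the new bonds, while O1-H1 and O1-O8 are lost. The selenium atom Se2 starts with two carbon neighbours, each a methylene group that carries an aldehyde group. On the other partner, C4 bears a methyl group, a double bond to O9 and a single bond to O8, and O8 is joined to O1, which holds H1. At the far end of the arrow, O1 sits on Se2 and the former H1 sits on O9. Within the acid group, O8-C4 rises to a double bond and C4-O9 drops to a single bond.

The step drawn here, read from left to right, is an oxidation of a selenide to the selenoxide by a peracid.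

What has to be known about the hill between these two ends? How high is it, counted from where, and does the number stay put when the method or the surroundings change?

Before any height can mean anything, its terms have to be fixed: unless the sentence names something else, read every energy as electronic energy at ωB97M-V/def2-TZVP on geometries from B3LYP-D3(BJ)/def2-SVP in the gas phase and every barrier as measured from the separated molecules. Under that convention the step has a barrier of 17.9 kcal/mol in electronic energy above the separated molecules at ωB97M-V/def2-TZVP//B3LYP-D3(BJ)/def2-SVP in the gas phase.

Where else can the count start? The two molecules also form a complex at the reactant end of the path. Measured that way, the same saddle point carries a barrier of 20.1 kcal/mol in electronic energy above the complex of the two partners at ωB97M-V/def2-TZVP//B3LYP-D3(BJ)/def2-SVP in the gas phase.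

A sceptic now asks for the gap between the two starting points at the method that made the geometries. Counted from the complex of the two partners the barrier in electronic energy at B3LYP-D3(BJ)/def2-SVP in the gas phase is 5.0 kcal/mol higher than counted from the separated molecules. The depth of the complex is no sharp number here: in a double-zeta basis close partners borrow each other's basis functions, and that lowers both the complex and the transition state by a few kcal/mol against the separated molecules.

Now the method itself comes under test. What happens to the height when nothing but the method changes?

Keeping the structures of the saddle point and of the minima on both sides as B3LYP-D3(BJ)/def2-SVP gave them, the barrier in electronic energy above the separated molecules in the gas phase is 6.7 kcal/mol at B3LYP-D3(BJ)/def2-SVP, 20.4 kcal/mol at M06-2X/6-31G(d), 21.4 kcal/mol at M06-2X/def2-TZVP, 16.3 kcal/mol at ωB97X-D/def2-SVP and 17.9 kcal/mol at ωB97M-V/def2-TZVP.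

Each shift deserves a look of its own. Taking them in turn, going from B3LYP-D3(BJ)/def2-SVP to M06-2X/6-31G(d)//B3LYP-D3(BJ)/def2-SVP, in electronic energy in the gas phase, raises the barrier, counted from the separated molecules, by 13.7 kcal/mol. Next, going from B3LYP-D3(BJ)/def2-SVP to M06-2X/def2-TZVP//B3LYP-D3(BJ)/def2-SVP, in electronic energy in the gas phase, raises the barrier, counted from the separated molecules, by 14.7 kcal/mol. Then, going from B3LYP-D3(BJ)/def2-SVP to ωB97X-D/def2-SVP//B3LYP-D3(BJ)/def2-SVP, in electronic energy in the gas phase, raises the barrier, counted from the separated molecules, by 9.6 kcal/mol.

The surroundings remain to be tested. At B3LYP-D3(BJ)/def2-SVP, in electronic energy, a conductor-like polarizable continuum model of acetonitrile in place of the gas phase lowers the barrier, counted from the separated molecules, by 2.1 kcal/mol. With a second model, at B3LYP-D3(BJ)/def2-SVP, in electronic energy, the SMD (solvation model based on density) continuum model of acetonitrile in place of the gas phase lowers the barrier, counted from the separated molecules, by 1.4 kcal/mol. For the other solvent, at B3LYP-D3(BJ)/def2-SVP, in electronic energy, the SMD (solvation model based on density) continuum model of toluene in place of the gas phase moves the barrier, counted from the separated molecules, by 0.4 kcal/mol: the two values count as about the same.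

Where does the step lead?

The path has a reaction energy of -36.3 kcal/mol in electronic energy between the minima at the two ends of the path at B3LYP-D3(BJ)/def2-SVP in the gas phase.

The step shows a reaction energy of -39.9 kcal/mol in electronic energy between the minima at the two ends of the path at ωB97M-V/def2-TZVP//B3LYP-D3(BJ)/def2-SVP in the gas phase.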